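Student: What happens in `[N-:2]=[N+:9]=[O:5].CC(C)(C)O/[CH:4]=[CH:7]/C>>CC(C)(C)O[C@H:4]1[N:2]=[N:9][O:5][C@@H:7]1C`, and how far is its barrier corrected?

Tutor: Start with the ring of atoms in which the bonds change: at the saddle point it holds five atoms, with N2, N9 and O5 from one molecule and C4 and C7 from the other. The step drawn here, read from left to right, is a 1,3-dipolar cycloaddition of nitrous oxide to an alkene. The chain of three atoms in `[N-:2]=[N+:9]=[O:5]` has the formal negative charge on N2 and the formal positive charge on N9, and N9 is drawn with a double bond to each of its neighbours. The partner, `CC(C)(C)O/[CH:4]=[CH:7]/C`, is an enol ether with a double bond between C4 and C7, and its substituents are drawn trans. C4 carries a hydrogen and the tert-butoxy group, attached through that group's oxygen. C7 carries a hydrogen and a methyl group. Two bonds form: O5-C7 is a new bond at the oxygen end of the chain, and N2-C4 is a new bond at its nitrogen end. O5-N9 drops to a single bond, and C7-C4 drops to a single bond. New in the product, `CC(C)(C)O[C@H:4]1[N:2]=[N:9][O:5][C@@H:7]1C`, is a five-membered ring with no formal charges, in which C4 is a stereocentre bearing the tert-butoxy group and a hydrogen, and C7 is a stereocentre bearing the methyl group and a hydrogen.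

Both barriers count from the separated molecules, at B3LYP-D3(BJ)/def2-SVP, with geometries and harmonic frequencies of that level, as ideal gases at 298.15 K and 1 atm each; in this class two molecules meet at the saddle point. Zero-point energy, thermal enthalpy and entropy all change on the way up; the first two changes, and minus the temperature times the third, make the electronic barrier a free energy of activation. In electronic energy the barrier is 24.0 kcal/mol, in free energy 36.5 kcal/mol: this step's correction comes to +12.5 kcal/mol. The entropy term alone comes to +12.4 kcal/mol: at the saddle point two molecules move as one unit, and free motion has turned into vibration. In the 284 steps counted for this class the median correction is +12.1 kcal/mol, four in five from +11.7 kcal/mol to +12.7 kcal/mol; this step's correction lies inside that range. Add 12.1 kcal/mol to a further step's electronic barrier to estimate its barrier in free energy; of the class's counted steps at least four in five lay within the margin, 0.6 kcal/mol. Here: 24.0 kcal/mol plus 12.1 kcal/mol makes 36.1 kcal/mol, against 36.5 kcal/mol computed: 0.4 kcal/mol apart, inside the margin.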